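`[N-:1]=[N+:4]=[O:3].c1cncc([C:7]#[CH:8])c1>>c1cncc(-[c:7]2[o:3][n:4][n:1][cH:8]2)c1`

`[N-:1]=[N+:4]=[O:3].COc1ccc([C:7]#[CH:8])cc1>>COc1ccc(-[c:7]2[o:3][n:4][n:1][cH:8]2)cc1`

Taken from left to right as drawn, each of the two reactions is a 1,3-dipolar cycloaddition of nitrous oxide to an alkyne.

One change between the two structures: the group on C7 is 3-pyridyl in the 3-pyridyl member and 4-methoxyphenyl in the 4-methoxyphenyl member. Left-hand side, both members: two separate molecules. One is nitrous oxide, a chain of N1, N4 and O3 with N4 in the middle, drawn with a negative charge on N1 and a positive one on N4. The other is a terminal alkyne, C7 triple-bonded to C8, with a hydrogen on C8. Right-hand side, both members: one molecule, holding a five-membered ring of C7, O3, N4, N1 and C8. Two bonds form, noted once for both members: O3-C7 and N1-C8 are new bonds, and they close the ring. No atom pair comes apart. C7-C8, triple on the left, and N4-N1 and O3-N4, double on the left, all stand as ring bonds on the right. Where the group sits: directly on C7, an atom whose bonds change, as the alkyne carbon on the left and as the ring carbon bonded to O3 on the right. The ring nitrogen of the 3-pyridyl group stands two ring bonds away from the carbon bound to C7; the methoxy group of the 4-methoxyphenyl group stands on the ring carbon opposite that carbon.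

The four reaction energies are electronic energies, computed at B3LYP-D3(BJ)/def2-SVP; reactants and products keep their gas-phase structures, and the solvent model is applied to these in a single-point calculation; lower means further towards the negative; at 1.0 kcal/mol or less apart, two reaction energies are too close to call; one definition serves both members: right-hand side less left-hand side, taken between the separate, relaxed molecules of the two sides. The 3-pyridyl member's reaction energy in the gas phase amounts to -45.4 kcal/mol, the 4-methoxyphenyl member's to -46.8 kcal/mol; the difference comes to 1.4 kcal/mol, and the lower value belongs to the 4-methoxyphenyl member. The 3-pyridyl member has a reaction energy of -45.8 kcal/mol in a conductor-like polarizable continuum model of acetonitrile, the 4-methoxyphenyl member one of -47.3 kcal/mol, so that the 4-methoxyphenyl member lies 1.5 kcal/mol lower. Run the 4-methoxyphenyl member's reaction forwards and the 3-pyridyl member's backwards, on paper: the energy of that exchange is the 4-methoxyphenyl member's reaction energy less the 3-pyridyl member's. The shifts from the gas phase to the conductor-like model of acetonitrile are -0.4 kcal/mol (the 3-pyridyl member) and -0.5 kcal/mol (the 4-methoxyphenyl member): the difference goes from -1.4 kcal/mol to -1.5 kcal/mol, a change of 0.1 kcal/mol. For 30 counted pairs from 31 reactions of the class, signs aside, the median is 0.5 kcal/mol for a reaction energy's shift and 0.4 kcal/mol for a difference's change, and 0.7 kcal/mol bounds the change in eight pairs out of ten; of 13 pairs with a lower member in the gas phase, that member is still the lower in the conductor-like model of acetonitrile in 6, the other one in none, and the call is too close in 7; this pair is one of the pairs counted for the class. If a pair is a new one of this class, take the difference in the conductor-like model of acetonitrile to be its value in the gas phase: within 0.7 kcal/mol of that value eight times out of ten; the ranking is kept in 6 of 13 ranked pairs; one reaction energy alone shifts by 0.5 kcal/mol in the median, more than the 0.4 kcal/mol of a difference but short of double; the accuracy of the continuum model is not what these counts test. Held against that rule, this pair's difference changes by 0.1 kcal/mol, within the rule's 0.7 kcal/mol; the 4-methoxyphenyl member stays the lower member, in the gas phase and in the conductor-like model of acetonitrile.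

How often such an estimate holds was counted on some computed cases of the class; for further cases it may hold less often.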